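What becomes of the step `C[C:7](C(C#N)C#N)([CH3:3])[N+:8](C)(C)[O-:4]>>C[C:7](C(C#N)C#N)=[CH2:3].C[N:8](C)[OH:4]` when its two cyano groups are exchanged for two trifluoromethyl groups, as in `C[C:7](C(C(F)(F)F)C(F)(F)F)([CH3:3])[N+:8](C)(C)[O-:4]>>C[C:7](C(C(F)(F)F)C(F)(F)F)=[CH2:3].C[N:8](C)[OH:4]`? Each reactant carries a formal positive charge on N8 and a formal negative charge on O4. N8 bears two methyl groups besides O4, and C7 bears two methyl carbons, one of them C3. In the same step H3-O4 forms, H3-C3 breaks, C7-N8 breaks and C3-C7 rises to a double bond. C3 ends as a methylene end, and N8 ends neutral, with the former H3 on O4.

The exchanged groups stand on the carbon bonded to C7. That carbon itself gains and loses no bond, while its neighbour C7 loses a bond to N8. The change therefore sits one atom away from the reacting centre. Three questions are open. How high is the barrier in each member? How far has each bond come at each transition state? Where does each step end?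

The setting, unless another is named: electronic energy, ωB97M-V/def2-TZVP//B3LYP-D3(BJ)/def2-SVP, the gas phase, with a barrier measured from the reactant at its lowest located minimum. In the calculation, from the trifluoromethyl member to the cyano member the barrier in electronic energy above the reactant at its lowest located minimum at ωB97M-V/def2-TZVP//B3LYP-D3(BJ)/def2-SVP in the gas phase goes up by 11.1 kcal/mol, from 16.6 kcal/mol to 27.7 kcal/mol.

The two transition states can now be read bond by bond. By bond order is meant the Wiberg bond order in the IAO basis, at B3LYP-D3(BJ)/def2-SVP. C7 stands next to the carbon with the varied groups. How has C7-N8 changed in each member? The two members are about the same in the share of its change in bond order that C7-N8 has made and the synchronicity, all at the transition state.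

C3 is one atom on from C7, and it gives up H3. How far has H3-C3 come? The share of its change in bond order that H3-C3 has made at the transition state of the cyano member, 44%, is larger than that at the transition state of the trifluoromethyl member, 36%. At the other end of the moving hydrogen stands O4. How far has H3-O4 come? The share of its change in bond order that H3-O4 has made at the transition state of the trifluoromethyl member, 36%, is smaller than that at the transition state of the cyano member, 43%. Within each member the two bonds at H3 compare directly: at the transition state of the cyano member, H3-C3 and H3-O4 are about equally far along, and at the transition state of the trifluoromethyl member, H3-C3 and H3-O4 are about equally far along. For the bonds as a group, the mean share of their change in bond order that the three forming and breaking bonds have made at the transition state of the cyano member, 48%, is larger than that at the transition state of the trifluoromethyl member, 42%. On the path as a whole, the transition state is central in both members.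

The products are `C=C(C)C(C#N)C#N` or `C=C(C)C(C(F)(F)F)C(F)(F)F`, each beside `CN(C)O`. Where does each step end? The reaction energy in electronic energy between the separate, relaxed molecules of the two sides at ωB97M-V/def2-TZVP//B3LYP-D3(BJ)/def2-SVP in the gas phase for the trifluoromethyl member, -9.5 kcal/mol, is lower than that for the cyano member, 6.5 kcal/mol.

The calculation that supplied the geometries carries barriers of its own: the barrier in electronic energy above the reactant at its lowest located minimum at B3LYP-D3(BJ)/def2-SVP in the gas phase for the cyano member, 19.0 kcal/mol, is higher than that for the trifluoromethyl member, 7.3 kcal/mol.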